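At the reactant end of the path, before any bond has started to change, the atoms stand as on the left of this scheme: `COC(=O)[C:2]#[N+:9][S-:3].CC(C)(C)[C:5]#[CH:7]>>COC(=O)[c:2]1[n:9][s:3][c:5](C(C)(C)C)[cH:7]1`. The step drawn here, read from left to right, is a 1,3-dipolar cycloaddition of a nitrile sulfide to an alkyne. One partner, `COC(=O)[C:2]#[N+:9][S-:3]`, offers three reacting atoms in a row: C2, N9 and S3. As drawn, C2 is joined to N9 by a triple bond, and N9 is joined to S3 by a single bond. N9 carries a formal positive charge and S3 a formal negative charge, so the molecule is neutral overall. Neither N9 nor S3 bears a substituent. C2 bears a methyl ester: the carbonyl carbon of that group is bonded directly to C2, and the methoxy oxygen sits on the carbonyl carbon. The other partner, `[CH:7]#[C:5]C(C)(C)C`, is a terminal alkyne with two reacting atoms, C5 and C7, joined by a triple bond. C7 carries a hydrogen atom. C5 carries a tert-butyl group, attached through its quaternary carbon, which holds three methyl groups.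

Two bonds form in this step. C2-C7 is a new bond between the carbon that bears the ester group and the carbon that bears the hydrogen atom. S3-C5 is a new bond between the sulfur atom and the carbon that bears the tert-butyl group. No bond breaks, and every atom of both partners reappears in the product, `COC(=O)[c:2]1[cH:7][c:5](C(C)(C)C)[s:3][n:9]1`. C2-N9 and C7-C5 are triple bonds at the reactant end and ring bonds at the product end, with bond orders that go down along the path. The product is an isothiazole, a five-membered ring that runs from C2 through N9, S3, C5 and C7 and back to C2. In that ring the ester group stands on C2, which is flanked by N9 and C7. The tert-butyl group stands on C5, which is flanked by S3 and C7. The hydrogen atom stands on C7, the ring carbon between the two substituted carbons. The ester group and the tert-butyl group pass through the step with their own bonds as drawn at the start.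

Energies are electronic, at B3LYP-D3(BJ)/def2-SVP in the gas phase, counted from the complex of the two partners; how far a bond has come means the share made of its change in Wiberg bond order between the path's two ends. The step has a barrier of 9.0 kcal/mol and a reaction energy of -79.5 kcal/mol. At the saddle point C2-C7 measures 2.21 Å (bond order 0.25) and S3-C5 measures 3.11 Å (bond order 0.15). There the two forming bonds have come 16% of their way on the mean; in its class, 205 steps computed alike, the median is 18% and eight of ten lie between 16% and 20%: this step lies at the lower edge of that span, within a point of its end. Up to a reaction energy of -75.4 kcal/mol, their median, these steps make up the more downhill half, with saddle points at a median of 17%; the other half at 19%: in this class the bonds have come less far at the saddle points of the more downhill steps; this step is of the more downhill half. Three classes, computed alike and ordered by their median reaction energies, each with that median and, behind it, the median of how far the bonds have come at its saddle points: this step's own class, 205 steps: -75.4 kcal/mol, 18%; 657 steps of the kind a 1,3-dipolar cycloaddition of a diazo compound to an alkene: -23.3 kcal/mol, 34%; 210 steps of the kind an electrocyclic ring opening of a cyclobutene: -9.5 kcal/mol, 45%. On a next step of this step's class allow for 2 points to either side of the class's median: eight of ten or more of its steps lie within that; less far the more downhill that next step is. B3LYP-D3(BJ)/def2-SVP puts this step's reaction energy too high: on the same geometries ωB97M-V/def2-TZVP gives -89.3 kcal/mol. At ωB97M-V/def2-TZVP the median reaction energy for this step's class would be about -83 kcal/mol in place of -75.4 kcal/mol. At ωB97M-V/def2-TZVP the median reaction energy for the 1,3-dipolar cycloaddition of a diazo compound to an alkene would be about -31 kcal/mol in place of -23.3 kcal/mol.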